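`C1CCC(/[N:3]=[CH:6]/[CH:2]=[CH:5]\[CH3:4])C1`

Study notes on one hydrogen shift. Around the reacting atoms: N3 carries a cyclopentyl ring and a double bond to C6, C6 is joined to C2, C2 has a double bond to C5, and C5 bears the methyl carbon C4, which holds H4. The reaction as drawn is `C1CCC(/[N:3]=[CH:6]/[CH:2]=[CH:5]\[CH3:4])C1>>C1CCC([NH:3]/[CH:6]=[CH:2]\[CH:5]=[CH2:4])C1`. The step drawn here, read from left to right, is a [1,5] sigmatropic shift of hydrogen from a methyl group, cis to the imine carbon and facing the lone pair of nitrogen, to the nitrogen of a 1-azadiene, giving a dienamine. Reading across the arrow, H4-N3 forms and H4-C4 breaks. C4-C5 rises to a double bond, and so does C2-C6. C5-C2 drops to a single bond, and so does C6-N3.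

The forecaster reasoned that the barrier should come from a methyl bond that would have to break, which it mistook for a strong unactivated one although the methyl is allylic, and from a chain that would have to fold into a cyclic arrangement. It thought the nitrogen end would help somewhat as a better acceptor for the hydrogen. It expected a barrier below that of a pure hydrocarbon shift. The forecaster argued that swapping a carbon-nitrogen double bond and a methyl carbon-hydrogen bond for a carbon-carbon double bond and a nitrogen-hydrogen bond should be unfavorable, since the imine form of such a pair would normally be preferred. It expected the extended conjugation of the dienamine to recover part of that cost but not all. The product should therefore lie above the reactant.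

Now the climb itself. Unless something else is named, barriers are counted from the minimum at the reactant end of the path and given in electronic energy, in the gas phase, at ωB97M-V/def2-TZVP//B3LYP-D3(BJ)/def2-SVP. The saddle point of this shift stands at a 29.5 kcal/mol barrier at ωB97M-V/def2-TZVP//B3LYP-D3(BJ)/def2-SVP in the gas phase, in electronic energy, above the minimum at the reactant end of the path. On the height of that climb: the blind forecast of 33.0 kcal/mol for the barrier in electronic energy above the minimum at the reactant end of the path at ωB97M-V/def2-TZVP//B3LYP-D3(BJ)/def2-SVP in the gas phase turned out 3.5 kcal/mol too high.

Next, the kinds of energy for the same saddle point. Adding zero-point energy brings a 26.8 kcal/mol barrier at ωB97M-V/def2-TZVP//B3LYP-D3(BJ)/def2-SVP in the gas phase, in electronic energy with zero-point energy, above the minimum at the reactant end of the path. Enthalpy comes next, with a 26.1 kcal/mol barrier at ωB97M-V/def2-TZVP//B3LYP-D3(BJ)/def2-SVP in the gas phase, in enthalpy, above the minimum at the reactant end of the path. Free energy brings a 27.4 kcal/mol barrier at ωB97M-V/def2-TZVP//B3LYP-D3(BJ)/def2-SVP in the gas phase, in free energy (harmonic, 1 atm), above the minimum at the reactant end of the path. Treating the low modes after Grimme leaves a 27.5 kcal/mol barrier at ωB97M-V/def2-TZVP//B3LYP-D3(BJ)/def2-SVP in the gas phase, in free energy (low modes after Grimme, 1 atm), above the minimum at the reactant end of the path.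

The standard state is the reference concentration or pressure to which the free energy of a dissolved species is tied. On the molar standard state, the harmonic treatment has a 27.4 kcal/mol barrier at ωB97M-V/def2-TZVP//B3LYP-D3(BJ)/def2-SVP in the gas phase, in free energy (harmonic, 1 M), above the minimum at the reactant end of the path. With the low modes after Grimme, the molar state has a 27.5 kcal/mol barrier at ωB97M-V/def2-TZVP//B3LYP-D3(BJ)/def2-SVP in the gas phase, in free energy (low modes after Grimme, 1 M), above the minimum at the reactant end of the path.

Back to bare electronic energy, now with the method changed and the geometries kept. On the geometries optimised at B3LYP-D3(BJ)/def2-SVP, the saddle point's and those of the minima on both sides, the barrier in electronic energy above the minimum at the reactant end of the path in the gas phase comes to 26.3 kcal/mol at B3LYP-D3(BJ)/def2-SVP, 27.6 kcal/mol at B3LYP-D3(BJ)/def2-TZVP, 25.2 kcal/mol at PBE0-D3(BJ)/def2-TZVP and 29.5 kcal/mol at ωB97M-V/def2-TZVP. For the basis set alone, with B3LYP-D3(BJ)/def2-SVP as the reference, B3LYP-D3(BJ)/def2-TZVP//B3LYP-D3(BJ)/def2-SVP gives a barrier, counted from the minimum at the reactant end of the path, that is 1.3 kcal/mol higher, in electronic energy in the gas phase.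

Continuum solvent comes last, with a pair of models for each of two solvents. Going from the gas phase to a conductor-like polarizable continuum model of acetonitrile at B3LYP-D3(BJ)/def2-SVP, in electronic energy, moves the barrier, counted from the minimum at the reactant end of the path, by 0.2 kcal/mol: the two values count as about the same. In the companion model, going from the gas phase to the SMD (solvation model based on density) continuum model of acetonitrile at B3LYP-D3(BJ)/def2-SVP, in electronic energy, moves the barrier, counted from the minimum at the reactant end of the path, by 0.0 kcal/mol: the two values count as about the same. Turning to the second solvent, going from the gas phase to a conductor-like polarizable continuum model of toluene at B3LYP-D3(BJ)/def2-SVP, in electronic energy, moves the barrier, counted from the minimum at the reactant end of the path, by 0.1 kcal/mol: the two values count as about the same. In its companion model, going from the gas phase to the SMD (solvation model based on density) continuum model of toluene at B3LYP-D3(BJ)/def2-SVP, in electronic energy, moves the barrier, counted from the minimum at the reactant end of the path, by 0.1 kcal/mol: the two values count as about the same.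

Where does the step lead? The calculation has a reaction energy of 2.5 kcal/mol at B3LYP-D3(BJ)/def2-SVP in the gas phase, in electronic energy, between the minima at the two ends of the path. It also has a reaction energy of 3.0 kcal/mol at ωB97M-V/def2-TZVP//B3LYP-D3(BJ)/def2-SVP in the gas phase, in electronic energy, between the minima at the two ends of the path. The blind forecast of 5.0 kcal/mol for the reaction energy in electronic energy between the minima at the two ends of the path at ωB97M-V/def2-TZVP//B3LYP-D3(BJ)/def2-SVP in the gas phase turned out 2.0 kcal/mol too high, which counts as a hit.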